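`[CH2:5]1[CH:6]([CH2:4]Oc2ccc(-c3[nH]c4c(cc(C(N)=O)cc4)n3)cc2)[CH2:7][CH2:2][N:8]([CH2:3]1)[C:1](=O)[CH3:9]`

A: The part that moves is the six-membered ring C3-C5-C6-C7-C2-N8 of this molecule: `[CH2:5]1[CH:6]([CH2:4]Oc2ccc(-c3[nH]c4c(cc(C(N)=O)cc4)n3)cc2)[CH2:7][CH2:2][N:8]([CH2:3]1)[C:1](=O)[CH3:9]`.

B: The motion is a piperidine ring leaving its chair.

A: N8 carries an acetyl group through C1, and the arm on C6 starts at C4 and runs through an ether oxygen to a benzene ring and then to a benzimidazole bearing a primary amide.

B: Behind structures and energies stands a neural network potential, OrbMol v2.

A: Before the results came in, a forecaster worked from the drawing alone. Tell me that reasoning first.

B: The forecaster read N8 as almost flat, because its lone pair was shared with the carbonyl at C1, and reasoned that the torsions around it began smaller than in an ordinary chair, so the ring paid less to twist there. That put the cost of leaving the chair somewhat below that of the all-carbon ring, which served as the anchor for both the barrier and the twist-boat energy. The highest point was pictured as a half-chair-like geometry, with the eclipsing gathered along C5-C6-C7, far from the flat nitrogen. The amide plane was taken to stay intact, with N8 pyramidalising only a little. The carbonyl oxygen and C9 were seen pressing on the equatorial hydrogens of C2 and C3, a contact that twisting might ease, trimming the end energy a little. C4 was expected to settle pseudo-equatorial in the twist-boat, free of cross-ring contact, and so to add little penalty. The aryl ether arm and the benzimidazole end were treated as remote spectators, and from all this the forecaster committed to a value for the barrier and one for the twist-boat.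

A: Now the calculation. What stands behind its energies?

B: The potential was built to copy ωB97M-V with def2-TZVPD.

A: Which two minima does this step join?

B: From the chair the ring passes to a twist-boat.

A: Where does the arm sit at the start?

B: C4 on C6 is equatorial in the starting chair.

A: How was the energy counted, and how far does the path climb?

B: Barriers count from the starting minimum, as gas-phase electronic energy. The path crosses a saddle point 7.2 kcal/mol above the start. The path was traced from a single initial conformer.

A: Set that beside the forecast.

B: The guess for the barrier, 9.6 kcal/mol, ended up 2.4 kcal/mol too high.

A: And where does the path end?

B: The end lies 4.0 kcal/mol above the start. The saddle then asks 3.2 kcal/mol for the reverse step. The guess for end minus start, 4.6 kcal/mol, turned out 0.6 kcal/mol too high.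

A: What did the nitrogen and its acetyl group do along the way?

B: The angle sum at N8 moves from about 360° through 360° at the top of the barrier to about 360°. At the top of the barrier the departure from flat about C1-N8 comes to about 5°.

A: And the ring as a whole, from C3 round to N8?

B: The total pucker of the ring moves from 0.56 Å through 0.60 Å at the top of the barrier to 0.76 Å.

A: Does the path go on to the other chair?

B: The step stops before the opposite chair, which was not computed.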